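To the forecaster, the step was a methyl transfer coupled to an addition across a carbon-nitrogen double bond, all in one motion. The drawn structures give the outline. In the reaction `C[NH:2][CH3:9].N/[N:3]=[CH:1]\O>>C[NH:2][CH:1](O)[N:3](N)[CH3:9]` the methyl carbon C9 is bonded to the amine nitrogen N2 on one side and to the nitrogen N3 on the other side of the arrow. C9-N2 breaks, C9-N3 forms, and N2-C1 forms at the carbon that carries the hydroxyl group. The reacting atoms N2, C9, N3 and C1 make up a ring of four atoms at the transition state.

The forecaster reasoned that a methyl carbon passing between two nitrogen atoms would want them arranged almost in a line. It reasoned that a ring of four atoms could not offer such a line, so that the methyl group would be unable to relax. The overlap of a saturated carbon with a nitrogen lone pair and the pi system at once was expected to be poor. The forecaster thought that the hydroxyl group on C1 and the amino group on N3 would make C1 a weaker target for N2, so that the new bond should pay back little. A very costly step was therefore expected. The product was guessed to be somewhat more stable than the starting molecules, yet the forecaster argued that the heavy reorganisation would pull the transition state toward neither side. A central transition state was expected, with both partial bonds to C9 stretched and the bond from N2 to C1 expected to be still extended as well.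

Now the calculation, for which the two molecules need names: partner A is `N/[N:3]=[CH:1]\O`, which bears C1 and N3, and partner B is `C[NH:2][CH3:9]`, which bears N2 and C9. The optimised saddle point is characterised by a single imaginary frequency of 555i cm-1. Its geometry comes next, beginning with the bond between the two partners at C1, where the structure has N2-C1 measuring 1.48 Å at the transition state. The forecast of 1.95 Å for N2-C1 came out 0.47 Å too long. The methyl carbon is found between its two nitrogen atoms, with C9-N2 measuring 1.99 Å and C9-N3 measuring 2.23 Å. For the new bond of the methyl group, the forecast of 2.15 Å for C9-N3 came out 0.08 Å too short, which counts as a hit.

How far have the bonds come? A convention is needed: by bond order is meant the Wiberg bond order in the IAO basis, by charge the IAO charge, at B3LYP-D3(BJ)/def2-SVP. On that scale N2-C1 stands at 89% of its change in bond order at the transition state, while C9-N3 stands at 43% of its change in bond order and C9-N2 stands at 55% of its change in bond order. The motion along the imaginary mode belongs to the methyl group: C9-N2 makes up 62% of the stretching of the three forming and breaking bonds in the imaginary mode, and N2-C1 makes up 3% of the stretching of the three forming and breaking bonds in the imaginary mode. Over the whole set, the three forming and breaking bonds have made 62% of their change in bond order on average at the transition state. As to the place of the saddle point on the path, the blind forecast that the transition state would be central does not hold: this is a late transition state.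

What remains is the height. For all that follows, energies are given in electronic energy at ωB97M-V/def2-TZVP//B3LYP-D3(BJ)/def2-SVP in the gas phase, unless something else is named, and a barrier is counted from the separated molecules. At the level of the geometry, the 45.9 kcal/mol of electronic energy to distort partner A, the 57.5 kcal/mol of electronic energy to distort partner B and the electronic interaction energy of -35.2 kcal/mol between them add up to the barrier of 68.2 kcal/mol in electronic energy above the separated molecules at B3LYP-D3(BJ)/def2-SVP in the gas phase. A second functional yields a 73.8 kcal/mol barrier in electronic energy above the separated molecules at M06-2X/def2-TZVP//B3LYP-D3(BJ)/def2-SVP in the gas phase. The reference value is a 73.1 kcal/mol barrier in electronic energy above the separated molecules at ωB97M-V/def2-TZVP//B3LYP-D3(BJ)/def2-SVP in the gas phase. The blind forecast of 55.0 kcal/mol for the barrier in electronic energy above the separated molecules at ωB97M-V/def2-TZVP//B3LYP-D3(BJ)/def2-SVP in the gas phase came out 18.1 kcal/mol too low.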